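Student: What exactly changes among the atoms when this fluorinated open chain closes up?

Tutor: Begin with the groups on the drawing, `C[C:5]#[N+:2][C-:6](F)[CH:3]=[CH2:4]>>C[C:5]1=[N:2][C:6](F)=[CH:3][CH2:4]1`: a methyl group sits on C5, a fluorine sits on C6, and C6 also bears the vinyl unit made of C3 and C4. The step drawn here, read from left to right, is a 1,5-electrocyclisation of a C-vinyl nitrile ylide. The reactant is an open chain in which C5 is triply bonded to N2, which carries a positive formal charge, and N2 is joined to C6, which carries a negative formal charge. C3 holds one hydrogen, and C4 is a methylene end with two. The product is a neutral five-membered ring with one nitrogen in it and a double bond from C5 to N2. The new bond is C5-C4, and no bond breaks. C3-C4 drops to a single bond, and C6-C3 rises to a double bond.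

Reaction energies are differences between the reactant and the product, each at its lowest located minimum; the comparison is of electronic energies in the gas phase; only the level of the energy changes: the geometries are those of B3LYP-D3(BJ)/def2-SVP. At M06-2X/def2-TZVP this step's reaction energy is -50.7 kcal/mol; at ωB97M-V/def2-TZVP it is -53.9 kcal/mol: the reaction energy shifts by -3.2 kcal/mol. Over 99 counted steps of this class, the shift has its median at -3.9 kcal/mol; -4.2 kcal/mol to -3.2 kcal/mol holds eight of ten; this step, one of those counted, lies at the upper end of that span. With a further step of this class in hand, its reaction energy at M06-2X/def2-TZVP less 3.9 kcal/mol stands for the one at ωB97M-V/def2-TZVP, with a margin of 0.7 kcal/mol, as far as that span reaches from the median; it is the shift's spread that the margin measures: how near either level comes to the true value is another matter. Worked on this step, -50.7 kcal/mol less 3.9 kcal/mol makes -54.6 kcal/mol; the calculation at ωB97M-V/def2-TZVP has -53.9 kcal/mol, a gap of 0.7 kcal/mol, inside the margin.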